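What comes to mind first on seeing this step, `C(O[C@H](c1ccccc1)[C@@H]1[C@@H:9]([C@H:8]2OC(=O)C[C@H]2O1)[O:7][C:6](C)=[O:2])(/C=C/c1ccc(cc1)OC)=O>>[C:8]12=[CH:9][C@H](O[C@@H]2CC(O1)=O)[C@H](OC(=O)/C=C/c1ccc(OC)cc1)c1ccccc1.[O:7]=[C:6](C)[OH:2]`? The forecaster reasoned that the carbonyl oxygen O2 of the acetate would reach across a cyclic arrangement and take H8 from C8. In kind, the step is a loss of acetic acid from an acetate. As drawn, C8 carries H8 and the lactone ring oxygen, C9 carries the acetate through O7, and the two carbons are neighbours in a five-membered ring fused to the five-membered lactone. O2-H8 forms, while C9-O7 and C8-H8 break, C6-O2 drops to a single bond, C6-O7 rises to a double bond, and in the product C8 and C9 share a double bond.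

The forecaster reasoned that the cyclic arrangement would be geometrically available in the five-membered ring. The forecaster expected C9-O7 to stretch well ahead of the proton transfer, with charge separated as in an ion pair. Positive charge should gather on C9 and acetate-like charge on the oxygens. The forecaster reasoned that C9 had no stabilising group, and that nearby electronegative oxygens would work against cationic build-up there. The lactone oxygen on C8 was thought to offer a small benefit by conjugating with the new double bond. The double bond at the fusion carbon of two five-membered rings should cost something at the transition state. The forecaster assumed a simple secondary acetate in the gas phase as its yardstick and concluded that the barrier would lie modestly above that yardstick. The forecaster expected a strongly stretched C9-O7 bond. The proton should sit closer to O2 than to C8, since the acetate oxygen was expected to be the stronger base as charge accumulated.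

Counting starts at the minimum at the start of the path, with gas-phase electronic energy. The neural network potential OrbMol v2 supplied both energies and geometries. The potential was built to copy ωB97M-V in def2-TZVPD. A small network taught on like steps at the potential's target DFT level adjusted the electronic energies and left the geometries unchanged. This step has a barrier of 58.3 kcal/mol. The blind forecast of 50.0 kcal/mol for the barrier came out 8.3 kcal/mol too low. For the balance of the two sides, the calculation yields a 17.9 kcal/mol reaction energy between the minima at either end, with the products still together as one complex. One starting conformer underlies the barrier.

Now the geometry. In the reactant, the computed structure has C9-O7 of length 1.43 Å at the path's reactant end and a C8-H8 distance of 1.09 Å at the reactant end. In the acetic acid product, the structure shows an O2-H8 separation of 0.97 Å at the path's product end. The bond orders are Wiberg values, by GFN2-xTB. Between the two ring carbons stands a C8-C9 bond order of 1.35 at the transition state. Within the acetate unit, the computed structure has an O7-C6 bond order of 1.49 and a C6-O2 bond order of 1.37. Around H8, the bonds stand at a C8-H8 bond order of 0.33 and an O2-H8 bond order of 0.51. The acetate's link to the ring shows a C9-O7 bond order of 0.36. By these bond orders, C9-O7 cleavage and the proton transfer are more nearly in step than the forecaster expected.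

Turning to distances, the saddle point has a C8-H8 separation of 1.44 Å at the saddle point. At C9, the structure shows C9-O7 at 1.94 Å at the transition state. The forecast of 2.20 Å for C9-O7 came out 0.26 Å too long. The new bond to hydrogen comes out with O2-H8 at 1.17 Å at the saddle. The forecast of 1.27 Å for O2-H8 turned out 0.10 Å too long. Electronic energies hold no zero-point energy, and a hydrogen moves in this step.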